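At what point of its path does the saddle point of the step `C[Si](C)(C)O[C:7](=[CH2:2])[N-:8][N+:4]#[C:5]C>>C[Si](C)(C)O[C:7]1=[N:8][N:4]=[C:5](C)[CH2:2]1` lie, and where does that place the step among others of its class?

The one bond that has to be made is C5-C2, and no bond has to be broken outright. Alongside the new bond, C7-C2 drops to a single bond, N8-C7 rises to a double bond, and C5-N4 drops from a triple to a double bond. As drawn, from left to right, this step is a 1,5-electrocyclisation of an N-vinyl nitrile imine.

The reactant is an open chain whose backbone runs from the methylene carbon C2 through C7, N8 and N4 to C5. C2 carries two hydrogens, and its one link to a heavy atom is the double bond to C7. C7 holds C2, N8 and an oxygen, and that oxygen carries a trimethylsilyl group. N8 bears the formal negative charge and has no substituent of its own. N4 bears the formal positive charge and is joined to C5 by the triple bond. C5 carries a methyl group. The two atoms that have to meet are therefore an unsubstituted methylene end, C2, and a methyl-bearing carbon, C5. The silyloxy group stands on C7, next to C2 and next to N8, and on neither atom of the new bond.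

The product is a neutral five-membered ring with two adjacent nitrogens. In it, C2 is bonded to C7 and C5 and keeps both its hydrogens. C7 keeps the silyloxy group and is doubly bonded to N8. N4 is doubly bonded to C5, and C5 keeps its methyl group. No hydrogen, methyl group or silyl group moves from one atom to another, and the formal charges drawn on N8 and N4 are absent from the product.

Counted from the minimum at the reactant end of the path, the energies are electronic, at B3LYP-D3(BJ)/def2-SVP in the gas phase; how far a bond has come is measured by the share made of its change in Wiberg bond order from end to end of the path. The barrier comes to 15.0 kcal/mol, the reaction energy to -43.8 kcal/mol. The saddle point in numbers: C5-C2 2.47 Å (bond order 0.30). 24%: so far the forming bond has come at the saddle point; over 104 steps of the class, computed alike, the median is 26%, and the middle eight tenths run from 25% to 28%: this step lies at the lower edge of that span, within a point of its end. Cut in two at their median reaction energy, -39.9 kcal/mol, these steps stand so: the more downhill half has its saddle points at a median of 26%, the other half at 27%: within a point of each other: in this class the two halves do not part; this step is of the more downhill half. Three classes computed alike, in the order of their median reaction energies, each with that median and with the median of how far the bonds have come at its saddle points: this step's class, 104 steps: -39.9 kcal/mol, 26%; a 1,3-dipolar cycloaddition of a nitrile oxide to a carbonyl group, 50 steps: -28.4 kcal/mol, 30%; a four-electron ring opening of a 1-azetine, 330 steps: -6.0 kcal/mol, 47%. On a next step of this step's class allow for 2 points to either side of the class's median: eight of ten or more of its steps lie within that. On the same geometries the more reliable ωB97M-V/def2-TZVP gives this step a reaction energy of -54.1 kcal/mol. At ωB97M-V/def2-TZVP the median reaction energy for this step's class would be about -51 kcal/mol in place of -39.9 kcal/mol. At ωB97M-V/def2-TZVP the median reaction energy for the 1,3-dipolar cycloaddition of a nitrile oxide to a carbonyl group would be about -38 kcal/mol in place of -28.4 kcal/mol.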